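A: On first seeing the structures, the forecaster thought of thermodynamics. The reactant `C=[C:6]1[C:3](=O)[NH:4]C[C:9]1=C` is a five-membered lactam with two exocyclic methylene groups, one on C6 and one on C9. The products are `C=[C:9]1C[NH:4]1`, a three-membered ring, and `C=[C:6]=[C:3]=O`, a cumulene that ends in the carbonyl oxygen. The forecaster judged both fragments to be high in energy.

B: Which bonds have to move?

A: N4-C9 forms and closes the small ring. C6-C9 breaks, and N4-C3 breaks too. The reacting atoms N4, C3, C6 and C9 make up a ring of four atoms at the saddle point.

B: And from there to a guess?

A: The forecaster reasoned that the stabilisation of the amide would be given up on the way. It expected a costly step, and it expected a transition state that looks like the products. The forecaster pictured N4-C3 stretched a long way toward rupture, and it pictured N4-C9 as only partly made. For the barrier the forecaster argued that two bonds are spent against a single new one. It expected the barrier to sit somewhat above the reaction energy.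

B: Geometry first, then. Where is the new bond at the saddle point?

A: The calculation gives an N4-C9 distance of 1.51 Å at the transition state, against an N4-C9 distance of 1.39 Å at the product end of the path. On that length: the blind forecast of 2.00 Å for N4-C9 at the transition state came out 0.49 Å too long.

B: And the amide bond?

A: It starts from an N4-C3 distance of 1.37 Å at the reactant end of the path, and the calculation puts the saddle point at an N4-C3 distance of 1.54 Å at the transition state. On that length: the forecast of 2.10 Å for N4-C3 came out 0.56 Å too long.

B: That leaves the carbon-carbon bond of the ring.

A: For it the calculation gives a C6-C9 distance of 2.10 Å, coming from a C6-C9 distance of 1.47 Å at the reactant end of the path. The saddle point has a single imaginary frequency of 375i cm-1, and of the stretching of the three forming and breaking bonds in the imaginary mode, C6-C9 makes up 85%.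

B: How far has each bond come, counted in bond order?

A: A word on terms: by bond order is meant the Wiberg bond order in the IAO basis, by charge the IAO charge. By that count N4-C9 has covered 75% of the way to its product bond order at the transition state, and C6-C9 has covered 65% of the way to its product bond order. For the amide bond, N4-C3 has covered 35% of the way to its product bond order.

B: Is the amide bond the straggler along the path as well?

A: The calculation says that along the path N4-C3 lags behind N4-C9, and that along the path N4-C3 lags behind C6-C9. Still, along the path the bonds change in one stage.

B: What about C3-C6, which becomes part of the cumulene?

A: The calculation finds a C3-C6 bond order of 1.24 at the transition state.

B: Does charge shift within the four-atom ring?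

A: On nitrogen the calculation has N4 with a charge of -0.33 e at the reactant end of the path and N4 with a charge of -0.17 e at the transition state. On the carbon that departs with the cumulene it has C6 with a charge of -0.06 e at the reactant end of the path and C6 with a charge of -0.22 e at the transition state.

B: Now the look of the transition state as a whole.

A: Over the three bonds, on average the three forming and breaking bonds stand at 58% of their change in bond order. On its position: the blind forecast that the transition state would be late does not hold: this is a central transition state.

B: Then the energies. By what convention?

A: Unless something else is named, an energy here is an electronic energy at B3LYP-D3(BJ)/def2-SVP in the gas phase, and a barrier is counted from the minimum at the reactant end of the path. The calculation gives a reaction energy of 96.3 kcal/mol in electronic energy between the minima at the two ends of the path at B3LYP-D3(BJ)/def2-SVP in the gas phase.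

B: And the climb to the saddle point?

A: The calculation gives a barrier of 122.1 kcal/mol in electronic energy above the minimum at the reactant end of the path at B3LYP-D3(BJ)/def2-SVP in the gas phase. On the barrier: the blind forecast of 65.0 kcal/mol for the barrier in electronic energy above the minimum at the reactant end of the path at B3LYP-D3(BJ)/def2-SVP in the gas phase came out 57.1 kcal/mol too low.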